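Which bonds have to be made and broken in `C[C:2]1=[CH:10][CH2:8][CH2:7][CH:6]=[C:11]1c1ccco1.[CH2:9]=[CH2:3]>>C[c:2]1[cH:10][cH:8][cH:7][cH:6][c:11]1-c1ccco1.[CH3:9][CH3:3]`? As drawn, from left to right, this step is a transfer of two hydrogens from a dihydroarene to an alkene, drawn as one step. You make H8-C9 and H7-C3, and you break H8-C8 and C7-H7. Where do these atoms sit? The molecule that gives up the hydrogens, `C[C:2]1=[CH:10][CH2:8][CH2:7][CH:6]=[C:11]1c1ccco1`, has a six-membered carbon ring, and going round it you meet C2, C10, C8, C7, C6 and C11. C8 and C7 are its two neighbouring methylene carbons: C8 carries H8, and C7 carries H7. The ring's two double bonds are C2-C10 and C6-C11. C2 bears a methyl group, C11 bears a furan ring through the furan carbon next to oxygen, and C10 and C6 each bear one hydrogen. And the partner? That is ethene, `[CH2:9]=[CH2:3]`, with two methylene ends, C9 and C3, joined by a double bond. What is new on the right-hand side? In `C[c:2]1[cH:10][cH:8][cH:7][cH:6][c:11]1-c1ccco1` the six-membered ring is a benzene ring, and C8 and C7 each bear one hydrogen. C8-C7, C8-C10 and C7-C6 gain double-bond character, and C2-C10 and C6-C11 are now ring bonds of the benzene ring. C9-C3 drops to a single bond, and in ethane, `[CH3:9][CH3:3]`, C9 bears the former H8 and C3 bears the former H7. The two barriers told here count from the separated molecules; in this class two molecules meet at the saddle point; all at B3LYP-D3(BJ)/def2-SVP, geometries and harmonic frequencies too, as ideal gases at 298.15 K and 1 atm each. The Gibbs free energy of activation is the electronic barrier plus the changes in zero-point energy and thermal enthalpy, plus the entropy term, which is minus the temperature times the change in entropy. This step's barrier goes from 23.8 kcal/mol in electronic energy to 32.2 kcal/mol in free energy: by +8.4 kcal/mol. By itself the entropy term is +11.8 kcal/mol: two molecules that moved freely are one unit at the saddle point, and that motion is now vibration. A median correction of +8.7 kcal/mol comes from 50 counted steps of the class; the range +8.4 kcal/mol to +9.8 kcal/mol covers four of five; the step told here lies at the lower end of that range. Add 8.7 kcal/mol to a further step's electronic barrier to estimate its barrier in free energy; of the class's counted steps at least four in five lay within the margin, 1.1 kcal/mol. Applied here the rule yields 32.5 kcal/mol, the calculation 32.2 kcal/mol; that leaves 0.3 kcal/mol, which is inside the margin. This step's electronic barrier is better taken from ωB97M-V/def2-TZVP, which on the same geometries gives 34.9 kcal/mol.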